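The alkyne `COC(OC)[C:1]#[C:9]C` carries a methyl group on C9, and on C1 a carbon bearing two methoxy groups. Its partner `[CH2:3]=[N+:5]=[N-:6]` has a bare methylene end, C3, joined to N5, with N6 as the terminal nitrogen. The reaction as drawn is `[CH2:3]=[N+:5]=[N-:6].COC(OC)[C:1]#[C:9]C>>COC(OC)[C:1]1=[C:9](C)[CH2:3][N:5]=[N:6]1`.

As drawn, from left to right, this step is a 1,3-dipolar cycloaddition of a diazo compound to an alkyne.

What changes in the drawing? C3-C9 and N6-C1 form, C1-C9 drops from a triple to a double bond, and C3-N5 drops to a single bond. The drawn product `COC(OC)C1=C(C)CN=N1` has a five-membered ring.

What might one expect of the climb? The forecaster reasoned that neither group on the alkyne was a strong acceptor. It judged an internal alkyne of this kind to be a sluggish partner for the diazo compound. The barrier should then stand above those of terminal or acceptor-bearing alkynes.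

And what of the energy released? The forecaster reasoned that two pi bonds were being traded for two sigma bonds. It expected a strongly favourable reaction energy from that trade and from the high energy of the diazo compound. It also expected the new ring to release somewhat less energy than the most favourable cases.

How high is the climb? Unless something else is named, barriers are counted from the separated molecules and given in electronic energy, in the gas phase, at ωB97M-V/def2-TZVP//B3LYP-D3(BJ)/def2-SVP. The calculation gives a barrier of 17.6 kcal/mol at ωB97M-V/def2-TZVP//B3LYP-D3(BJ)/def2-SVP in the gas phase, in electronic energy, above the separated molecules. The blind forecast of 17.0 kcal/mol for the barrier in electronic energy above the separated molecules at ωB97M-V/def2-TZVP//B3LYP-D3(BJ)/def2-SVP in the gas phase was 0.6 kcal/mol too low, which counts as a hit.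

From where is the count taken? Counted from the complex of the two partners the barrier in electronic energy at B3LYP-D3(BJ)/def2-SVP in the gas phase is 6.8 kcal/mol higher than counted from the separated molecules. One caution: in a basis of this size each partner borrows the other's basis functions once the two are close, which lowers the complex and the transition state by a few kcal/mol against the separated molecules (basis-set superposition). The complex is a starting point of its own, with a barrier of 22.5 kcal/mol at ωB97M-V/def2-TZVP//B3LYP-D3(BJ)/def2-SVP in the gas phase, in electronic energy, above the complex of the two partners.

What does the level of theory do on the same geometries? The barrier in electronic energy above the separated molecules in the gas phase, always with the saddle point and the minima on both sides as optimised at B3LYP-D3(BJ)/def2-SVP, comes to 14.5 kcal/mol at B3LYP-D3(BJ)/def2-SVP, 12.7 kcal/mol at B3LYP-D3(BJ)/6-31G(d), 17.1 kcal/mol at M06-2X/6-311+G(d,p), 19.9 kcal/mol at ωB97X-D/def2-TZVP and 17.6 kcal/mol at ωB97M-V/def2-TZVP. Set against the geometry's own level, going from B3LYP-D3(BJ)/def2-SVP to B3LYP-D3(BJ)/6-31G(d)//B3LYP-D3(BJ)/def2-SVP, in electronic energy in the gas phase, lowers the barrier, counted from the separated molecules, by 1.8 kcal/mol. On the same reference, going from B3LYP-D3(BJ)/def2-SVP to M06-2X/6-311+G(d,p)//B3LYP-D3(BJ)/def2-SVP, in electronic energy in the gas phase, raises the barrier, counted from the separated molecules, by 2.6 kcal/mol, and going from B3LYP-D3(BJ)/def2-SVP to ωB97X-D/def2-TZVP//B3LYP-D3(BJ)/def2-SVP, in electronic energy in the gas phase, raises the barrier, counted from the separated molecules, by 5.4 kcal/mol.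

Last comes the surrounding medium. For the first of two media, the barrier, counted from the separated molecules, moves by 0.7 kcal/mol on the way from the gas phase into a conductor-like polarizable continuum model of acetonitrile, at B3LYP-D3(BJ)/def2-SVP, in electronic energy: the two values count as about the same, and the barrier, counted from the separated molecules, moves by 0.3 kcal/mol on the way from the gas phase into the SMD (solvation model based on density) continuum model of acetonitrile, at B3LYP-D3(BJ)/def2-SVP, in electronic energy: the two values count as about the same. For the other medium, the barrier, counted from the separated molecules, moves by 0.5 kcal/mol on the way from the gas phase into a conductor-like polarizable continuum model of toluene, at B3LYP-D3(BJ)/def2-SVP, in electronic energy: the two values count as about the same, and the barrier, counted from the separated molecules, moves by 0.2 kcal/mol on the way from the gas phase into the SMD (solvation model based on density) continuum model of toluene, at B3LYP-D3(BJ)/def2-SVP, in electronic energy: the two values count as about the same.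

Where does the step lead? The step ends with a -56.4 kcal/mol reaction energy at ωB97M-V/def2-TZVP//B3LYP-D3(BJ)/def2-SVP in the gas phase, in electronic energy, between the separate, relaxed molecules of the two sides. The blind forecast of -45.0 kcal/mol for the reaction energy in electronic energy between the separate, relaxed molecules of the two sides at ωB97M-V/def2-TZVP//B3LYP-D3(BJ)/def2-SVP in the gas phase was 11.4 kcal/mol too high. The path shows a -50.5 kcal/mol reaction energy at ωB97M-V/def2-TZVP//B3LYP-D3(BJ)/def2-SVP in the gas phase, in electronic energy, between the minima at the two ends of the path. The same path also shows a -46.6 kcal/mol reaction energy at B3LYP-D3(BJ)/def2-SVP in the gas phase, in electronic energy, between the minima at the two ends of the path.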